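I start with the ring in `O=[C:5]1[CH2:2][C:9](C2CC2)=[CH:4][CH2:3][O:8]1`. It has six atoms: C5, C2, C9, C4, C3 and O8. C5 carries the carbonyl oxygen and is bonded to O8 and to the methylene C2. C9 bears the cyclopropyl group and is bonded to C2. C9 is double-bonded to C4. C4 is bonded to the methylene C3, and C3 is bonded to O8.

Now the changes. C2-C5 breaks. C3-O8 breaks. C2-C9 rises to a double bond. C4-C3 rises to a double bond. O8-C5 rises to a double bond. C9-C4 drops to a single bond. I end up with carbon dioxide, `O=C=O`, and the diene `C=CC(=C)C1CC1`.

What would one expect from these structures alone? The forecaster pictured a retro Diels-Alder fragmentation through one transition state. The forecaster reasoned that the cyclopropyl group should ease the barrier somewhat. It expected a barrier typical of thermal reactions of that kind. The forecaster argued that two single bonds would go while only one extra pi bond would appear (a miscount, as the net gain is two pi bonds), so the reaction should sit close to thermoneutral in electronic energy. It guessed a reaction energy slightly on the uphill side.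

I commit to a count now. Barriers are counted from the reactant at its lowest located minimum; unless something else is named they are given in electronic energy, in the gas phase, at ωB97M-V/def2-TZVP//B3LYP-D3(BJ)/def2-SVP. The calculation places the saddle point at a barrier in electronic energy above the reactant at its lowest located minimum at ωB97M-V/def2-TZVP//B3LYP-D3(BJ)/def2-SVP in the gas phase that comes to 40.2 kcal/mol. The blind forecast of 38.0 kcal/mol for the barrier in electronic energy above the reactant at its lowest located minimum at ωB97M-V/def2-TZVP//B3LYP-D3(BJ)/def2-SVP in the gas phase lies 2.2 kcal/mol under the calculated value. For the whole step I get a reaction energy of 2.9 kcal/mol in electronic energy between the separate, relaxed molecules of the two sides at ωB97M-V/def2-TZVP//B3LYP-D3(BJ)/def2-SVP in the gas phase. The blind forecast of 4.0 kcal/mol for the reaction energy in electronic energy between the separate, relaxed molecules of the two sides at ωB97M-V/def2-TZVP//B3LYP-D3(BJ)/def2-SVP in the gas phase lies 1.1 kcal/mol over the calculated value and counts as a hit.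

Where else can the count start? At the reactant end of the path. From that minimum I read a barrier in electronic energy above the minimum at the reactant end of the path at ωB97M-V/def2-TZVP//B3LYP-D3(BJ)/def2-SVP in the gas phase that comes to 40.2 kcal/mol.

Now the level of theory, my final question. The barrier in electronic energy above the reactant at its lowest located minimum in the gas phase, always with the saddle point and the minima on both sides as optimised at B3LYP-D3(BJ)/def2-SVP, comes to 35.0 kcal/mol at B3LYP-D3(BJ)/def2-SVP, 38.1 kcal/mol at ωB97X-D/6-311+G(d,p), 42.5 kcal/mol at ωB97X-D/def2-SVP, 39.4 kcal/mol at ωB97X-D/def2-TZVP and 40.2 kcal/mol at ωB97M-V/def2-TZVP. I take the shifts one at a time. To begin, set against B3LYP-D3(BJ)/def2-SVP, ωB97X-D/6-311+G(d,p)//B3LYP-D3(BJ)/def2-SVP raises the barrier, counted from the reactant at its lowest located minimum, by 3.1 kcal/mol, both in electronic energy in the gas phase. Next, set against B3LYP-D3(BJ)/def2-SVP, ωB97X-D/def2-SVP//B3LYP-D3(BJ)/def2-SVP raises the barrier, counted from the reactant at its lowest located minimum, by 7.5 kcal/mol, both in electronic energy in the gas phase. And the remaining one: set against B3LYP-D3(BJ)/def2-SVP, ωB97X-D/def2-TZVP//B3LYP-D3(BJ)/def2-SVP raises the barrier, counted from the reactant at its lowest located minimum, by 4.4 kcal/mol, both in electronic energy in the gas phase.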